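`C[C:3](=[CH2:9])[CH-:6][N+:1](c1ccc(C#N)cc1)=[CH2:5]>>C[C:3]1=[CH:6][N:1](c2ccc(C#N)cc2)[CH2:5][CH2:9]1`

`C[C:3](=[CH2:9])[CH-:6][N+:1](C1CCC1)=[CH2:5]>>C[C:3]1=[CH:6][N:1](C2CCC2)[CH2:5][CH2:9]1`

Each of the two reactions drawn here, read from left to right, is a 1,5-electrocyclisation of a C-vinyl azomethine ylide.

Same in both: a five-atom chain, C9, C3, C6, N1, C5, with a methyl group on C3 and a terminal methylene at each end. Each reactant is an overall neutral ylide, with a formal plus charge on N1 and a formal minus charge on C6. A double bond joins C3 and C9, and another joins N1 and C5. The chain ends meet: C5-C9 forms and closes the ring. In the same step, C3-C9 drops to a single bond, N1-C5 drops to a single bond, and C6-C3 rises to a double bond. No bond breaks.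

The one changed group stands on N1. The 4-cyanophenyl member has a benzene ring there, with its cyano group at the ring position opposite N1. The cyclobutyl member has a cyclobutyl group there. In both members this group sits directly on an atom of the changing N1-C5 bond, next to C5, one end of the new bond.

Each product is a neutral dihydropyrrole with a five-membered ring. Its ring runs N1, C5, C9, C3, C6, and the formal charges are gone.

The zero of both barriers is the reactant at its lowest located minimum; the numbers compared are electronic energies in the gas phase; no lower barrier is named where the two lie within 1.0 kcal/mol; one set of geometries, from B3LYP-D3(BJ)/def2-SVP, serves both levels.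

For the 4-cyanophenyl member the barrier at B3LYP/def2-SVP is 7.9 kcal/mol, for the cyclobutyl member it is 10.3 kcal/mol; the gap is 2.4 kcal/mol, and the lower barrier is the 4-cyanophenyl member's.

At B3LYP-D3(BJ)/def2-SVP, the 4-cyanophenyl member has a barrier of 7.4 kcal/mol and the cyclobutyl member one of 10.1 kcal/mol: the 4-cyanophenyl member has the lower barrier, by 2.7 kcal/mol.

Between B3LYP/def2-SVP and B3LYP-D3(BJ)/def2-SVP the two barriers move by -0.5 kcal/mol (the 4-cyanophenyl member) and -0.2 kcal/mol (the cyclobutyl member); the cyclobutyl member's barrier less the 4-cyanophenyl member's makes a gap of +2.4 kcal/mol before the change and of +2.7 kcal/mol after, a move of 0.3 kcal/mol.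

Across 123 counted pairs of 79 reactions in this class, barriers move by 0.2 kcal/mol in the median, gaps by 0.1 kcal/mol, each taken without its sign; in eight of ten pairs the gap moves by 0.6 kcal/mol at most; 65 of the pairs have a gap that is called at B3LYP/def2-SVP: at B3LYP-D3(BJ)/def2-SVP the order is kept in 59 of these, turned round in none and too close to call in 6; this pair is one of those counted.

When a further pair of the class is taken up, the gap at B3LYP/def2-SVP carries over to B3LYP-D3(BJ)/def2-SVP as it is, within 0.6 kcal/mol in eight cases of ten; the barriers themselves move at least twice as far: 0.2 kcal/mol in the median against 0.1 kcal/mol; what is counted is what the change of level does to a pair's gap, not the error of either level.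

The gap of this pair moves by 0.3 kcal/mol, which lies within the 0.6 kcal/mol that covers eight cases of ten; the order of the two holds, with the 4-cyanophenyl member the lower at B3LYP/def2-SVP as at B3LYP-D3(BJ)/def2-SVP.

How often such an estimate holds was counted on some computed cases of the class; for further cases it may hold less often.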